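`C[C:3](=[O:1])[CH:5]=[C:9]=[O:6].C[C:8]#[CH:7]>>C[c:3]1[o:1][cH:7][c:8](C)[c:9](=[O:6])[cH:5]1`

`Fc1c(F)c(F)c([C:3]([CH:5]=[C:9]=[O:6])=[O:1])c(F)c1F.C[C:8]#[CH:7]>>C[c:8]1[c:9](=[O:6])[cH:5][c:3](-c2c(F)c(F)c(F)c(F)c2F)[o:1][cH:7]1`

Each of the two reactions drawn here, read from left to right, is a [4+2] cycloaddition of an alpha-oxoketene with an alkyne to a 4H-pyran-4-one.

Single change between the two drawings: the group on C3, which is a methyl group in the methyl member and a pentafluorophenyl group in the pentafluorophenyl member. That group is a benzene ring joined to C3 through one ring carbon, with fluorine on each of the other five ring carbons. Everything else in the drawings is shared.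

One partner in each member is the alpha-oxoketene. C3 carries the ketone oxygen O1 and is bonded to C5, a carbon with one hydrogen. C5 links C3 to the ketene carbon C9, which carries O6. The other partner is propyne: C7 bears a hydrogen and C8 a methyl group.

Two bonds form, O1-C7 and C9-C8, and they close a six-membered ring of O1, C3, C5, C9, C8 and C7. No bond breaks in the drawing. Within the ring, O1-C3 drops to a single bond, C5-C9 drops to a single bond, C3-C5 rises to a double bond, and the triple bond C7-C8 becomes a double bond.

The changed group sits on C3, which forms no new bond itself. C3 is bonded to O1, one end of the new O1-C7 bond, and C9 is reached from C3 through C5.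

The products are two pyranones: C9 carries O6, C8 its methyl group, C7 and C5 one hydrogen each, and C3 the group of the member.

At 1.0 kcal/mol or less a gap counts as too close to call; no structure is optimised anew in the solvent model: the geometries are the gas-phase ones; either member's barrier starts from the separated molecules; all barriers here are electronic energies from one level, B3LYP-D3(BJ)/def2-SVP.

In the gas phase one finds a barrier of 16.5 kcal/mol for the methyl member and of 15.6 kcal/mol for the pentafluorophenyl member; with 0.9 kcal/mol between the two, the barriers are too close to call.

In a conductor-like polarizable continuum model of acetonitrile, the methyl member has a barrier of 20.1 kcal/mol and the pentafluorophenyl member one of 18.6 kcal/mol; between the two lies a gap of 1.5 kcal/mol, the pentafluorophenyl member being the lower.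

Set against the gas phase, the conductor-like model of acetonitrile moves the methyl member's barrier by +3.6 kcal/mol and the pentafluorophenyl member's by +3.0 kcal/mol; taken as the pentafluorophenyl member's barrier less the methyl member's, the gap is -0.9 kcal/mol in the gas phase and -1.5 kcal/mol in the conductor-like model of acetonitrile, a move of 0.6 kcal/mol.

Across 299 counted pairs of 216 reactions in this class, the median size of a barrier's move is 2.6 kcal/mol, that of a gap's move 0.4 kcal/mol; 0.7 kcal/mol or less is the move of eight gaps in ten; of the 196 pairs whose gap is called in the gas phase, the order in the conductor-like model of acetonitrile is the same in 170, the reverse in 2 and too close to call in 24; this pair is one of those counted.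

Should a further pair of this class come up, carry the gap over from the gas phase to the conductor-like model of acetonitrile unchanged and allow 0.7 kcal/mol, which covers eight cases of ten; against a gap's 0.4 kcal/mol, a barrier's own median move is 2.6 kcal/mol: twice as much or more; what is counted is what the change of medium does to a pair's gap, not the error of the continuum model.

This pair's own move of the gap, 0.6 kcal/mol, lies within the 0.7 kcal/mol that covers eight cases of ten; the order of the two is too close to call in the gas phase and called in the conductor-like model of acetonitrile, with the pentafluorophenyl member the lower.

How often such an estimate holds was counted on some computed cases of the class; for further cases it may hold less often.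

B3LYP-D3(BJ)/def2-SVP puts the gas-phase barriers too low: on the same geometries ωB97M-V/def2-TZVP gives 25.0 kcal/mol for the methyl member and 23.4 kcal/mol for the pentafluorophenyl member.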